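`c1(c(ccc(C)c1)S(N1CC[CH:4]([CH2:8]C1)[C:7]([NH:1][c:5]1[cH:2]cccc1Cl)=[O:6])(=O)=O)C`

The piperidine ring stays the same on both sides of this step. The sulfonyl group on its nitrogen stays too, along with the methyl-bearing benzene ring beyond it. The chlorinated ring stays bonded to N1 through C5. I write the molecule down once, as start and end are drawn alike.

`c1(c(ccc(C)c1)S(N1CC[CH:4]([CH2:8]C1)[C:7]([NH:1][c:5]1[cH:2]cccc1Cl)=[O:6])(=O)=O)C`

I read the moving part off it: C7-N1. C7 is the carbonyl carbon, bonded to O6 and to the ring carbon C4. N1 carries H1 and C5. The step is a rotation around the carbon-nitrogen bond of an N-aryl amide. I need a source for geometries and energies, and I have one. The source of both geometries and energies is a neural network potential named OrbMol v2.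

The forecaster saw the drawing, the type of step and a note on the start, and no number. It reasoned that H1 on the oxygen side put the chlorinated ring on the far side of the amide, beside C4, where the branched ring carbon crowded it, forced it out of the amide plane and cost it most of its overlap with the nitrogen lone pair. It pictured the final form as the normal anilide, with the ring able to lie almost in the amide plane, the hydrogen on C2 touching O6 and H1 leaning toward the chlorine. Those added contacts led it to place the end clearly below the start, by a margin beyond what a simple amide gains. It took the barrier to be the breaking of the partial double bond between C7 and N1, a bond weakened by the aryl group competing for the lone pair. It reckoned that barrier from the final form first, then took off the energy gap, since the climb began from an already raised form. At the transition state it saw the lone pair decoupled and the nitrogen partly pyramidal, and it stretched C7-N1 accordingly.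

Now the calculation. I follow the atoms on N1 first. H1 and C5 trade places: H1 is on the side of O6 in the starting form, C5 in the final form. The dihedral angle O6-C7-N1-H1 moves from about 10° in the starting form to 68° at the top of the barrier and to about 180° in the final form. Then I track the ring carbon. At the top of the barrier the dihedral angle O6-C7-N1-C5 comes to -64°; it is about 175° in the starting form and about 0° in the final form. At the top of the barrier H1 and C5 straddle the carbonyl plane and lean toward O6.

Now the axis itself. In the starting form C7-N1 is 1.38 Å, at the top of the barrier 1.45 Å, in the final form 1.37 Å. The guess of 1.43 Å for the axis at the saddle point ended up 0.02 Å too short. I check the nitrogen next. The angle sum at N1 goes from 358° in the starting form to about 340° at the top of the barrier and to 360° in the final form.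

I look past the axis. A turn about N1-C5 comes with the motion. At the top of the barrier the departure from flat about N1-C5 comes to about 30°; it is about 65° in the starting form and about 5° in the final form. I go to the carbonyl side. The group joined through C4-C7 turns as well. The torsion angle C8-C4-C7-O6 is about -50° in the starting form, -125° at the top of the barrier and about -150° in the final form.

Energies remain. OrbMol v2 stands in for ωB97M-V in def2-TZVPD. I keep that reference in mind as I read on. Gas-phase electronic energy is meant, counted from the first minimum. The step faces an 11.1 kcal/mol barrier. A single starting conformer underlies the barrier. For the barrier the guess was 13.5 kcal/mol, 2.4 kcal/mol too high. I compare the ends. The end lies 4.0 kcal/mol below the start. On the end minus the start the forecaster named -4.5 kcal/mol, which is 0.5 kcal/mol too low. I also read off a barrier of 15.1 kcal/mol for the way back. Only one of the two ways over the top was followed.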